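Start with the ring of atoms in which the bonds change, and to find it you need the reaction as drawn: `O=[N+]([O-])c1ccc(/[CH:8]=[CH:7]\[O:1][CH2:6][CH:2]=[CH2:9])cc1>>O=[N+]([O-])c1ccc([C@H:8]([CH2:9][CH:2]=[CH2:6])[CH:7]=[O:1])cc1`. The step drawn here, read from left to right, is a Claisen-type [3,3]-sigmatropic rearrangement of an allyl vinyl or allyl aryl ether, sulfide or amine. Now trace the chain on the left side with your finger: C8, C7, O1, C6, C2, C9. That is six atoms, and the ring closes when C9 meets C8. On the left you have an ether, with O1 bonded to C7 and to C6. C8 carries the benzene ring with the nitro group, on both sides of the arrow. Compare the two sides and you can list the bonds. C8-C9 forms, and O1-C6 breaks. C7-O1 rises to a double bond, which gives the aldehyde on the right, and C6-C2 rises to a double bond too. C8-C7 drops to a single bond, and so does C2-C9.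

All of that you can read from the drawing. The path itself has to come from the calculation, and two conventions go down now. Here the level is B3LYP-D3(BJ)/def2-SVP in the gas phase, energies are told in electronic energy and a barrier is measured from the minimum at the reactant end of the path, save where something else is named. By bond order is meant the Wiberg bond order in the IAO basis, by charge the IAO charge.

Now walk along the path with me from the reactant end. Keep your eye on C8-C9, the bond to come, and on O1-C6, the bond to go. 4% of the way along the stretch of the path in which the bonds change, the electronic energy at B3LYP-D3(BJ)/def2-SVP in the gas phase lies 13.8 kcal/mol above the minimum at the reactant end of the path; C8-C9 measures 2.75 Å (bond order 0.04), O1-C6 measures 1.54 Å (0.83).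

Where does the transition state lie? The transition state lies at 39% of the stretch of the path in which the bonds change. At the transition state the reacting atoms form a ring of six atoms, and its shape is a chair. How high is it? You get a 25.9 kcal/mol barrier at B3LYP-D3(BJ)/def2-SVP in the gas phase, in electronic energy, above the minimum at the reactant end of the path. Beside it stands a 31.7 kcal/mol barrier at ωB97M-V/def2-TZVP//B3LYP-D3(BJ)/def2-SVP in the gas phase, in electronic energy, above the minimum at the reactant end of the path.

Which of your two bonds has come further at the transition state? At the transition state, C8-C9 is less advanced than O1-C6. Is that transition state early, central or late? Early or late is judged here by the bond orders: on average the two forming and breaking bonds have come 44% of their way at the transition state (early under 40%, late over 60%), which makes it central; the place on the way, in per cent of the stretch, is a second measure. Do the two bonds change together or one after the other? Along the path O1-C6 changes before C8-C9. Where on the stretch does O1-C6 reach its halfway mark? O1-C6 has made half of its change by 32% of the stretch of the path in which the bonds change. And C8-C9? C8-C9 has made half of its change by 60% of that stretch. Now the profile as a whole. The path has a single stage.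

Walk on to the close of the stretch and look again at C8-C9 and O1-C6. 100% of the way along the stretch of the path in which the bonds change, the electronic energy at B3LYP-D3(BJ)/def2-SVP in the gas phase lies 0.8 kcal/mol below the minimum at the reactant end of the path; C8-C9 measures 1.65 Å (bond order 0.88), O1-C6 measures 2.55 Å (0.03). From the point at 100% of that stretch the energy has 9.1 kcal/mol yet to fall to the minimum at the product end of the path. The step comes out with a -9.9 kcal/mol reaction energy at B3LYP-D3(BJ)/def2-SVP in the gas phase, in electronic energy, between the minima at the two ends of the path.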